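Notes to self on the rearrangement `C=[C:3](C)[CH:2](C[C:1](O)=[O:4])[NH2:6]>>[H]/[N:6]=[CH:2]/C[C:1](O)([OH:4])[C:3](=C)C`. Start with what the drawing shows. The reactant `C=[C:3](C)[CH:2]([NH2:6])C[C:1](=[O:4])O` has an amino group on C2, and C2 also carries the isopropenyl group through C3. C3 bears a methyl group and a terminal methylene. One methylene link separates C2 from the carboxyl carbon C1, which holds a hydroxyl group and the carbonyl oxygen O4. H6 is one of the hydrogens on N6.

In the product `[H]/[N:6]=[CH:2]/C[C:1](O)([OH:4])[C:3](=C)C` the isopropenyl group has moved. C2-C3 breaks and C1-C3 forms, so C3 ends up on the former carboxyl carbon. N6-H6 breaks and O4-H6 forms, so C1 now carries two hydroxyl groups. C2-N6 rises to a double bond, and C1-O4 drops to a single bond. At the transition state the reacting atoms form a ring of six atoms.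

What would one expect without numbers? The forecaster pictured a fragmentation with recapture, in which the nitrogen lone pair would push toward C2 as C2-C3 stretches. It reasoned that N6 would become a good proton donor only once imine character develops at C2, so the carbon-carbon cleavage should come before the proton shift. The forecaster judged the product less stable than the amino acid, so the transition state should sit toward the product side. It thought that the cleavage and the closure to C1 would be separated along the path, so the path should show two distinct stages through a single transition state. The forecaster argued that a migrating vinyl-type carbon with no stabilisation at C3 should be very costly to move.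

Now the calculation. Conventions: barriers are counted from the minimum at the reactant end of the path; unless something else is named they are given in electronic energy, in the gas phase, at B3LYP-D3(BJ)/def2-SVP; bond orders are Wiberg bond orders in the IAO basis.

A point on the reactant side, where the thing to check is the pair of carbon-carbon contacts at C3 against the two contacts of H6: 23% into the stretch of the path in which the bonds change, the electronic energy at B3LYP-D3(BJ)/def2-SVP in the gas phase stands at 47.9 kcal/mol above the minimum at the reactant end of the path; C1-C3 is 2.27 Å long (bond order 0.10), O4-H6 is 1.88 Å long (0.05), C2-C3 is 1.99 Å long (0.70), N6-H6 is 1.02 Å long (0.85).

Next question: where is the top? In the calculation, the transition state lies at 58% of the stretch of the path in which the bonds change. At that place on the path the four contacts stand like this: 58% into the stretch of the path in which the bonds change, the electronic energy at B3LYP-D3(BJ)/def2-SVP in the gas phase stands at 71.3 kcal/mol above the minimum at the reactant end of the path; C1-C3 is 1.92 Å long (bond order 0.51), O4-H6 is 1.68 Å long (0.14), C2-C3 is 2.26 Å long (0.26), N6-H6 is 1.06 Å long (0.74). On position, the blind forecast that the transition state would be late does not hold: judged by how far the bond changes have come, the transition state is central.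

How high is it? The climb comes out as a barrier of 71.3 kcal/mol in electronic energy above the minimum at the reactant end of the path at B3LYP-D3(BJ)/def2-SVP in the gas phase. A single point on the same geometry gives a barrier of 75.5 kcal/mol in electronic energy above the minimum at the reactant end of the path at ωB97M-V/def2-TZVP//B3LYP-D3(BJ)/def2-SVP in the gas phase. The blind forecast of 58.0 kcal/mol for the barrier in electronic energy above the minimum at the reactant end of the path at B3LYP-D3(BJ)/def2-SVP in the gas phase lies 13.3 kcal/mol under the calculated value.

Then the sequence of the bond changes. For the bond that C3 gives up, C2-C3 is half changed at 42% of the stretch of the path in which the bonds change, and for the proton's old bond, N6-H6 is half changed at 81% of that stretch. The proton's new bond: O4-H6 is half changed at 81% of that stretch. Regarding the two proton contacts, along the path N6-H6 and O4-H6 change together. Concerning sequence, the blind forecast that C2-C3 would change before N6-H6 along the path holds: along the path C2-C3 changes before N6-H6. For the new carbon-carbon bond relative to the proton, along the path N6-H6 lags behind C1-C3.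

Does that spacing split the path? The blind forecast that the path would run in two stages does not hold: along the path the bonds change in one stage.

Finally the product end, where to look at H6 between N6 and O4 and at C3 between its two carbon neighbours: 99% into the stretch of the path in which the bonds change, the electronic energy at B3LYP-D3(BJ)/def2-SVP in the gas phase stands at 36.6 kcal/mol above the minimum at the reactant end of the path; C1-C3 is 1.61 Å long (bond order 0.90), O4-H6 is 1.00 Å long (0.70), C2-C3 is 2.51 Å long (0.02), N6-H6 is 1.64 Å long (0.17).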